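`C[C:6](=[O:9])[C:8](CC#N)=[C:2]=[O:3].FC(F)(F)[CH:10]=[O:7]>>C[C:6]1=[C:8](CC#N)[C:2](=[O:3])[O:7][C@@H:10](C(F)(F)F)[O:9]1`

`CC(C)[C:8]([C:6](C)=[O:9])=[C:2]=[O:3].FC(F)(F)[CH:10]=[O:7]>>CC(C)[C:8]1=[C:6](C)[O:9][C@@H:10](C(F)(F)F)[O:7][C:2]1=[O:3]`

As drawn, from left to right, either reaction is a [4+2] cycloaddition of an alpha-oxoketene with a carbonyl compound to a 1,3-dioxin-4-one.

One change separates the two structures: the group on C8, a cyanomethyl group in the cyanomethyl member and an isopropyl group in the isopropyl member. The cyanomethyl group is a methylene carrying a cyano group, and the isopropyl group is a carbon carrying two methyl groups and a hydrogen. Each ketene partner has the chain O3, C2, C8, with C2 double-bonded to both O3 and C8. C8 is also joined to C6, a ketone carbon with a methyl group and the oxygen O9. The other partner in both members is trifluoroacetaldehyde: C10 carries a trifluoromethyl group and a hydrogen and is double-bonded to O7.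

Two bonds form, O9-C10 and C2-O7, and no bond breaks. O9-C6, C10-O7 and C8-C2 each drop to a single bond, and C6-C8 rises to a double bond. Where the change sits, for later: C8 takes on no new partner, and it stands right next to C2, one end of C2-O7. The varied group hangs directly on C8.

Each product holds one six-membered ring. Going round it: C2 with O3 as its carbonyl oxygen, then O7, C10 with its trifluoromethyl group and hydrogen, O9, C6 with its methyl group, and C8 with the varied group.

The two barriers have one kind of zero: the separated molecules; every barrier below is an electronic energy in the gas phase; the geometries come from B3LYP-D3(BJ)/def2-SVP for both levels; which barrier is the lower is said only for gaps over 1.0 kcal/mol.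

At M06-2X/def2-TZVP one finds a barrier of 4.9 kcal/mol for the cyanomethyl member and of 6.3 kcal/mol for the isopropyl member, a gap of 1.4 kcal/mol with the cyanomethyl member as the lower.

At ωB97M-V/def2-TZVP, the cyanomethyl member has a barrier of 3.5 kcal/mol and the isopropyl member one of 4.6 kcal/mol; the gap is 1.1 kcal/mol, and the lower barrier is the cyanomethyl member's.

From M06-2X/def2-TZVP to ωB97M-V/def2-TZVP the cyanomethyl member's barrier moves by -1.4 kcal/mol and the isopropyl member's by -1.7 kcal/mol; with its sign, as the isopropyl member's barrier less the cyanomethyl member's, the gap reads +1.4 kcal/mol and then +1.1 kcal/mol: a move of 0.3 kcal/mol.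

Over 628 counted pairs, made of 377 reactions of this class, barriers move by 1.3 kcal/mol in the median, gaps by 0.3 kcal/mol, each taken without its sign; in eight of ten pairs the gap moves by 0.6 kcal/mol at most; 302 of the pairs have a gap that is called at M06-2X/def2-TZVP: at ωB97M-V/def2-TZVP the order is kept in 245 of these, turned round in none and too close to call in 57; this pair is one of those counted.

Should a further pair of this class come up, the gap at M06-2X/def2-TZVP stands for the gap at ωB97M-V/def2-TZVP, give or take 0.6 kcal/mol in eight cases of ten; a single barrier is another matter: its median move, 1.3 kcal/mol, is at least twice the gap's, 0.3 kcal/mol; these numbers are on the change of level alone, not on how true either level is.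

With 0.3 kcal/mol, the move of this pair's gap lies within the 0.6 kcal/mol that eight of ten keep; the order of the two holds, with the cyanomethyl member the lower at M06-2X/def2-TZVP as at ωB97M-V/def2-TZVP.

How often such an estimate holds was counted on some computed cases of the class; for further cases it may hold less often.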